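`c1(C(OC)=O)c([CH2:7][CH2:8][C:3]([NH:5][c:2]2nncc[cH:6]2)=[O:4])c(c(cc1O)O)Cl`

The part that moves is C3-N5, the amide link at the end of the side chain in this molecule: `c1(C(OC)=O)c([CH2:7][CH2:8][C:3]([NH:5][c:2]2nncc[cH:6]2)=[O:4])c(c(cc1O)O)Cl`. The step is a rotation about the bond from carbon to nitrogen of an N-aryl amide. On the carbonyl side, C3 carries O4 and the chain C8-C7, which runs to a benzene ring. That ring has the methyl ester and the chlorine on the carbons either side of C7, and it also bears two hydroxyl groups. On the nitrogen side, N5 carries H5 and C2, a carbon of a six-membered aromatic ring with two adjacent ring nitrogens. A neural network potential named OrbMol v2 supplied both geometries and energies.

The drawing leaves some questions open. How far does C3-N5 stretch on the way over? Does C3-O4 change along with it? Does N5 stay in one plane with its three neighbours? Do the bonds on either side of the amide sit still while it turns? What does the climb cost, and where does the end lie against the start?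

Take the shape at the three points. The side of O4 is held by C2 in the form it leaves and by H5 in the form it reaches. The dihedral angle O4-C3-N5-H5 reads 63° at the saddle, against about 175° in the form it leaves and about 15° in the form it reaches. The torsion O4-C3-N5-C2 runs from about 20° in the form it leaves to -68° at the saddle and to about -170° in the form it reaches. At the transition state both groups on N5 lean toward O4, one on each face of the carbonyl plane. At the saddle point C3-N5 comes to 1.45 Å; it is 1.38 Å in the form it leaves and 1.38 Å in the form it reaches. C3-O4 is 1.22 Å in the form it leaves, 1.20 Å in the transition structure and 1.22 Å in the form it reaches. The angle sum at N5 moves from 355° through about 340° at the transition state to 360°. The group joined through C8-C3 turns as well. The torsion angle C7-C8-C3-O4 reads 0° in the transition structure, against about -75° in the form it leaves and about 75° in the form it reaches. N5-C2 turns as well on the way. The departure from flat about N5-C2 reads about 30° in the transition structure, against about 20° in the form it leaves and about 35° in the form it reaches. The potential was trained to match ωB97M-V/def2-TZVPD.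

Now for the energies of the whole step. Barriers start from the starting form, in gas-phase electronic energy, except where stated. The turn costs a barrier of 18.8 kcal/mol in electronic energy and a barrier of 17.7 kcal/mol in free energy at 298 K, low modes after Grimme. The path was followed from a single initial conformer. Counted from the start, the final form is 7.5 kcal/mol higher in electronic energy. In free energy at 298 K the end lies at 7.2 kcal/mol against the start. The end form then faces a return barrier of 11.3 kcal/mol in electronic energy. Just one of the two paths over the top was calculated.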